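Take the drawing: `c1cc(ccc1F)/[N:8]=[CH:10]/c1c(-n2cccc2)ccs1.C1CCC[CH:11]=[C:5]1[N:9]1[C@H]([C:7]([OH:4])=O)CCC1>>c1cn(cc1)-c1ccsc1[C@H:10]([C@@H:11]1CCCC/[C:5]1=[N+:9]1/CCC[C@H]1[C:7](=O)[O-:4])[NH:8]c1ccc(F)cc1`. In the first reactant, the substrate, N8 carries a benzene ring with fluorine at the para position and is doubly bonded to C10. C10 carries one hydrogen and a thiophene ring, joined at the ring carbon beside sulfur. The neighbouring ring carbon of that thiophene bears a pyrrole ring through its nitrogen. The second reactant has a five-membered proline ring and a six-membered carbon ring. C5 lies in the carbon ring, doubly bonded to C11, and is also bonded to N9 of the proline ring. C11 carries one hydrogen. The acid carbon C7 is bonded to the ring carbon next to N9, and O4 on C7 carries H4.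

In the product C10-C11 is a new bond, N8-H4 is a new bond, and H4-O4 is lost. C5-C11 turns into a single bond, N9-C5 rises to a double bond, and N8-C10 becomes a single bond. The product is drawn with a plus charge on N9 and a minus charge on O4.

The drawing shows an addition of a proline enamine to an imine.

The forecaster pictured the acid handing H4 to N8 during the attack of C11 on C10. It reasoned that the charges on N9 and O4 should be costly in the gas phase. It thought these two large molecules should gain enough attraction to lie bound under the isolated molecules. It judged that this attraction should pay for much of the climb to the saddle point. For the reaction energy, the forecaster reasoned that trading a carbon-nitrogen pi bond for a carbon-carbon sigma bond should pay well. It expected the change from a neutral enamine acid to an iminium carboxylate to give back much of that gain in the gas phase. It thought the close ion pair should recover some energy. It expected the balance to stay downhill.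

For the heights themselves, numbers mean gas-phase electronic energy, counted from the separated molecules, where nothing else is named. The origin of both energies and geometries is the neural network potential OrbMol v2.

The computation gives a barrier that comes to 4.4 kcal/mol above the separated molecules, in electronic energy. On the barrier, the blind guess of 4.0 kcal/mol for the barrier in electronic energy above the isolated molecules lies 0.4 kcal/mol under the calculated value. The barrier is that of one starting conformer.

Next comes the kind of energy. The treatment of low modes after Grimme gives each vibration an entropy between that of a harmonic oscillator and that of a free rotor, closer to the rotor the softer the vibration, while zero-point energy and enthalpy stay harmonic. The barrier counted from the separated molecules goes up by 16.7 kcal/mol as free energy (Grimme's treatment of low modes, 1 atm and 298 K) takes the place of electronic energy. The saddle point then stands at a barrier that comes to 21.1 kcal/mol above the isolated molecules, in free energy.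

The other question is where the count begins. The electronic barrier is 14.0 kcal/mol higher from the partners' complex than from the isolated molecules. That leaves a barrier that comes to 18.4 kcal/mol above the two partners' complex, in electronic energy. The matching free-energy figure is a barrier that comes to 19.7 kcal/mol above the partners' complex, in free energy.

Now to the product side. The step shows a -15.3 kcal/mol reaction energy between the separate, relaxed molecules of the two sides, in electronic energy. The blind guess of -7.0 kcal/mol for the reaction energy in electronic energy between the separated, relaxed molecules of the two sides lies 8.3 kcal/mol over the calculated value. The same step has a -1.4 kcal/mol reaction energy between the minima at either end (from the complex, not from the isolated molecules), in electronic energy. The potential mimics ωB97M-V in def2-TZVPD. To agree with DFT on like steps, the energy of the saddle point was lowered by three tenths of a kcal/mol. Zero-point energy is not part of the electronic energies, while a hydrogen moves in this step.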